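`CC[C:7]#[C:3][CH2:2][O:4][S@@:9](C)=O`

Notes to self: one saddle point, several barriers. The bonds change in a ring of five atoms, C7, C3, C2, O4 and S9, and the step as drawn is `CC[C:7]#[C:3][CH2:2][O:4][S@@:9](C)=O>>CC[C:7](=[C:3]=[CH2:2])[S@:9](C)(=O)=[O:4]`. As drawn, from left to right, this step is a [2,3] rearrangement of a propargyl sulfinate to an allenyl sulfone. Reading the two sides: on the left S9 carries a methyl group, a doubly bonded oxygen and O4, and O4 links it to the methylene end C2. On the right S9 keeps the methyl group and both oxygens and is bonded to C7, which still has its ethyl group. C7-S9 forms and C2-O4 breaks. C7-C3 goes from a triple to a double bond. C3-C2 rises to a double bond, and O4-S9 rises to a double bond as well.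

How high does the saddle point between these two ends stand? Which kind of energy is being quoted? How far does the number move once vibrations count, and how far when the geometries stay and the level changes?

Start with the bare number. Unless something else is named, an energy here is an electronic energy at ωB97M-V/def2-TZVP on geometries from B3LYP-D3(BJ)/def2-SVP in the gas phase, and a barrier is counted from the reactant at its lowest located minimum. The step then has a barrier in electronic energy above the reactant at its lowest located minimum at ωB97M-V/def2-TZVP//B3LYP-D3(BJ)/def2-SVP in the gas phase that comes to 33.5 kcal/mol.

Now the vibrations, one layer at a time. Zero-point energy enters first, and the calculation arrives at a barrier in electronic energy with zero-point energy above the reactant at its lowest located minimum at ωB97M-V/def2-TZVP//B3LYP-D3(BJ)/def2-SVP in the gas phase that comes to 31.9 kcal/mol. Going on to enthalpy, the step carries a barrier in enthalpy above the reactant at its lowest located minimum at ωB97M-V/def2-TZVP//B3LYP-D3(BJ)/def2-SVP in the gas phase that comes to 31.7 kcal/mol. For free energy the step carries a barrier in free energy (harmonic, 1 atm) above the reactant at its lowest located minimum at ωB97M-V/def2-TZVP//B3LYP-D3(BJ)/def2-SVP in the gas phase that comes to 33.4 kcal/mol. Low modes after Grimme means that each vibration's entropy is placed between that of a harmonic oscillator and that of a free rotor, closer to the rotor the softer the vibration, while zero-point energy and enthalpy stay harmonic. That treatment yields a barrier in free energy (low modes after Grimme, 1 atm) above the reactant at its lowest located minimum at ωB97M-V/def2-TZVP//B3LYP-D3(BJ)/def2-SVP in the gas phase that comes to 32.5 kcal/mol. The standard state is the remaining switch. Harmonic modes at the other standard state give a barrier in free energy (harmonic, 1 M) above the reactant at its lowest located minimum at ωB97M-V/def2-TZVP//B3LYP-D3(BJ)/def2-SVP in the gas phase that comes to 33.4 kcal/mol. Low modes after Grimme at that same standard state give a barrier in free energy (low modes after Grimme, 1 M) above the reactant at its lowest located minimum at ωB97M-V/def2-TZVP//B3LYP-D3(BJ)/def2-SVP in the gas phase that comes to 32.5 kcal/mol.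

That covers the kind of energy. The other axis is the level, with the structures held as they are. Keeping the structures of the saddle point and of the minima on both sides as B3LYP-D3(BJ)/def2-SVP gave them, the barrier in electronic energy above the reactant at its lowest located minimum in the gas phase is 35.4 kcal/mol at B3LYP-D3(BJ)/def2-SVP, 35.2 kcal/mol at PBE0-D3(BJ)/def2-SVP, 28.3 kcal/mol at PBE0-D3(BJ)/def2-TZVP, 33.4 kcal/mol at ωB97X-D/def2-TZVP and 33.5 kcal/mol at ωB97M-V/def2-TZVP. Each of these can also be read against the level that produced the geometries. Taking them in turn, from B3LYP-D3(BJ)/def2-SVP to PBE0-D3(BJ)/def2-SVP//B3LYP-D3(BJ)/def2-SVP the barrier, counted from the reactant at its lowest located minimum, moves by 0.2 kcal/mol, which counts as about the same; both barriers are in electronic energy in the gas phase. Then, from B3LYP-D3(BJ)/def2-SVP to PBE0-D3(BJ)/def2-TZVP//B3LYP-D3(BJ)/def2-SVP the barrier, counted from the reactant at its lowest located minimum, falls by 7.1 kcal/mol; both barriers are in electronic energy in the gas phase. Last on this axis, from B3LYP-D3(BJ)/def2-SVP to ωB97X-D/def2-TZVP//B3LYP-D3(BJ)/def2-SVP the barrier, counted from the reactant at its lowest located minimum, falls by 2.0 kcal/mol; both barriers are in electronic energy in the gas phase.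

Where does the step lead? The step has a reaction energy of -11.6 kcal/mol in electronic energy between the minima at the two ends of the path at ωB97M-V/def2-TZVP//B3LYP-D3(BJ)/def2-SVP in the gas phase. The path has a reaction energy of 0.1 kcal/mol in electronic energy between the minima at the two ends of the path at B3LYP-D3(BJ)/def2-SVP in the gas phase.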